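What sits on the reacting atoms? The step as drawn is `CC[N-:2]/[N+:6](C)=[N:5]/C.C[C:9]#[C:3]C>>CC[N:2]1[N:6](C)[N:5](C)[C:9](C)=[C:3]1C`. On the left, N2 carries an ethyl group and the negative charge, N6 carries a methyl group and the positive charge, and N5 carries a methyl group. N6 stands between the other two nitrogens. C9 and C3 are the two ends of the triple bond, and each of them carries a methyl group.

The step drawn here, read from left to right, is a 1,3-dipolar cycloaddition of an azimine to an alkyne.

What can the drawing alone tell? Two bonds form, N5-C9 and N2-C3. N5-N6 drops to a single bond. C9-C3 is drawn triple on the left and double on the right. The right side is a ring of five atoms, N2, N6, N5, C9 and C3, with no formal charges. The ethyl group stays on N2, and each of the other four ring atoms keeps its methyl group.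

None of this gives an energy. How high is the barrier to this step? And how far does that number depend on the level of theory behind it? A drawing leaves both questions open.

The saddle point and the minima on both sides were optimised at B3LYP-D3(BJ)/def2-SVP. Every other level here is a single point on those optimised structures. The setting, unless another is named: electronic energy, B3LYP-D3(BJ)/def2-SVP, the gas phase, with a barrier measured from the separated molecules. For this step, the calculation finds a 25.2 kcal/mol barrier at B3LYP-D3(BJ)/def2-SVP in the gas phase, in electronic energy, above the separated molecules.

What does a second level on the same basis set give for that saddle point? The answer is a 25.0 kcal/mol barrier at PBE0-D3(BJ)/def2-SVP//B3LYP-D3(BJ)/def2-SVP in the gas phase, in electronic energy, above the separated molecules. Two levels remain, and they share another basis set. The first of them yields a 34.0 kcal/mol barrier at B3LYP/6-31G(d)//B3LYP-D3(BJ)/def2-SVP in the gas phase, in electronic energy, above the separated molecules. The second returns a 26.9 kcal/mol barrier at M06-2X/6-31G(d)//B3LYP-D3(BJ)/def2-SVP in the gas phase, in electronic energy, above the separated molecules.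

And the energy of the whole step, from the two molecules to the ring? The calculation arrives at a reaction energy of -52.2 kcal/mol at B3LYP-D3(BJ)/def2-SVP in the gas phase, in electronic energy, between the separate, relaxed molecules of the two sides. In the same order of levels, next comes a reaction energy of -59.8 kcal/mol at PBE0-D3(BJ)/def2-SVP//B3LYP-D3(BJ)/def2-SVP in the gas phase, in electronic energy, between the separate, relaxed molecules of the two sides. Then comes a reaction energy of -42.2 kcal/mol at B3LYP/6-31G(d)//B3LYP-D3(BJ)/def2-SVP in the gas phase, in electronic energy, between the separate, relaxed molecules of the two sides. The last entry is a reaction energy of -56.5 kcal/mol at M06-2X/6-31G(d)//B3LYP-D3(BJ)/def2-SVP in the gas phase, in electronic energy, between the separate, relaxed molecules of the two sides.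

How far does each barrier lie from the one at the level of the geometry? A careful reader wants that gap stated level by level. From B3LYP-D3(BJ)/def2-SVP to PBE0-D3(BJ)/def2-SVP//B3LYP-D3(BJ)/def2-SVP the barrier, counted from the separated molecules, moves by 0.2 kcal/mol: the two values count as about the same; both barriers are in electronic energy in the gas phase. Now the two levels on the other basis set. From B3LYP-D3(BJ)/def2-SVP to B3LYP/6-31G(d)//B3LYP-D3(BJ)/def2-SVP the barrier, counted from the separated molecules, rises by 8.8 kcal/mol (this shift includes the effect of dropping the dispersion correction); both barriers are in electronic energy in the gas phase. One gap remains to be stated. From B3LYP-D3(BJ)/def2-SVP to M06-2X/6-31G(d)//B3LYP-D3(BJ)/def2-SVP the barrier, counted from the separated molecules, rises by 1.7 kcal/mol; both barriers are in electronic energy in the gas phase. Outside that comparison, ωB97M-V/def2-TZVP, which benchmarks usually find more accurate, gives this step a barrier of 30.0 kcal/mol and a reaction energy of -53.0 kcal/mol on the same geometries.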